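`O=[N+]([O-])c1cccc([C@H:3]2[CH:4]=[CH:8][CH2:9][S@:1](=O)[O:2]2)c1`

Start with the six-membered ring of the sultine, the one whose bonds change, going round as S1, O2, C3, C4, C8, C9 and back to S1. The step as drawn, with the labels I'll use: `O=[N+]([O-])c1cccc([C@H:3]2[CH:4]=[CH:8][CH2:9][S@:1](=O)[O:2]2)c1>>O=[N+]([O-])c1cccc(/[CH:3]=[CH:4]\[CH:8]=[CH2:9])c1.O=[S:1]=[O:2]`. The step drawn here, read from left to right, is a retro-hetero-Diels-Alder loss of sulfur dioxide from a sultine to a diene.

Left side: one molecule, the sultine, with its one ring double bond between C4 and C8, and C9 as a methylene bound to S1. Right side: two molecules. One is the aryl diene, with a double bond at C3-C4, another at C8-C9, and a single bond at C4-C8 between them. The other is sulfur dioxide, which holds S1 and O2.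

Two bonds break: C9-S1 and C3-O2. These are the two ring bonds that tie the sulfur unit to the carbon chain. No bond appears between atoms that were apart in the sultine. What is new on the product side is double-bond character in bonds already there: C4-C3 rises to a double bond, C9-C8 rises to a double bond, and O2-S1 rises to a double bond, while C8-C4 drops to a single bond.

Now the substituents. C3 carries a meta-nitrophenyl group and one hydrogen, and it is a stereocentre in the sultine. S1 is a stereocentre too, and it carries a second oxygen outside the ring, unlabelled and drawn double-bonded. C4 and C8 each have one hydrogen, C9 has two. On the right both stereocentres are gone, and the C3-C4 double bond is drawn cis, with the aryl group and C8 on the same side.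

For both reaction energies the reactant side's energy is taken off the product side's: a difference between the separate, relaxed molecules of the two sides; energies, geometries and harmonic frequencies alike come from B3LYP-D3(BJ)/def2-SVP, gas phase; in this class one molecule becomes two; 298.15 K, every species an ideal gas at 1 atm. The correction of this step is -15.4 kcal/mol: its reaction energy is 12.2 kcal/mol in electronic energy and -3.2 kcal/mol in free energy. By itself the entropy term is -13.4 kcal/mol: each of the two products has translation and rotation of its own, where the one reactant had a single share; the remaining -2.0 kcal/mol of the correction comes from zero-point energy and thermal enthalpy. Leaving the class aside and counting all 8,144 computed steps in which one molecule becomes two, none larger than 24 non-hydrogen atoms, the median of the corrections is -15.1 kcal/mol and four in five fall between -17.1 kcal/mol and -13.3 kcal/mol; without a class to go by, the estimate is the electronic reaction energy less 15.1 kcal/mol, give or take 2.0 kcal/mol. The margin is too narrow for some kinds of splitting, though, which take off about 18 kcal/mol. Counting this class alone, 326 steps give a median correction of -16.3 kcal/mol, four in five between -17.0 kcal/mol and -15.7 kcal/mol; the step told here stands over that range. For a further step of the class: take 16.3 kcal/mol off its electronic reaction energy to obtain the one in free energy; margin 0.7 kcal/mol, that range's farthest reach from its median; neither margin says how accurate a reaction energy is at this level: each measures the spread of the correction. This step by the coarser rule: -2.9 kcal/mol, against -3.2 kcal/mol from the calculation, a gap of 0.3 kcal/mol, inside that rule's margin of 2.0 kcal/mol. The class's rule on this step: 12.2 kcal/mol less 16.3 kcal/mol gives -4.1 kcal/mol, 0.9 kcal/mol from the computed -3.2 kcal/mol, outside the class's margin of 0.7 kcal/mol; on this step the rule by the count of molecules is the closer of the two.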